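`N#Cc1ccc([C:8]2=[C:9](C(F)(F)F)[CH2:7][N:3]=[N:4][CH2:2]2)cc1>>N#Cc1ccc([C:8]([C:9](C(F)(F)F)=[CH2:7])=[CH2:2])cc1.[N:3]#[N:4]`

`CC(C)[C:8]1=[C:9](C(F)(F)F)[CH2:7][N:3]=[N:4][CH2:2]1>>CC(C)[C:8]([C:9](C(F)(F)F)=[CH2:7])=[CH2:2].[N:3]#[N:4]`

Taken from left to right as drawn, the one reaction is a retro-Diels-Alder loss of dinitrogen from a 3,6-dihydropyridazine to a diene and so is the other.

One ring and one set of bond changes are common to both reactions. In the 4-cyanophenyl member and in the isopropyl member alike, the left-hand side is a single molecule: a six-membered ring of C2, C8, C9, C7, N3 and N4, with a trifluoromethyl group on C9 and double bonds at C8-C9 and N3-N4. The right-hand side holds two molecules: dinitrogen, made of N3 and N4, and an open-chain diene whose carbon chain runs C2, C8, C9, C7, with methylene ends at C2 and C7. The bonds C7-N3 and C2-N4 are gone on the right-hand side. C7-C9 and C8-C2 each rise to a double bond, C8-C9 drops to a single bond, and N3-N4, double on the left-hand side, is a triple bond on the right-hand side.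

The one group that is changed stands on C8: a 4-cyanophenyl group in the 4-cyanophenyl member, an isopropyl group in the isopropyl member. On both sides it is bonded to C8, an atom whose bonds to C2 and C9 change. That places it next to C2, which loses its bond to N4, and further off from C7, which loses its bond to N3.

Neither kind of energy has structures of its own: structures and harmonic frequencies are those of B3LYP-D3(BJ)/def2-SVP; one definition serves both members: right-hand side less left-hand side, taken between the separate, relaxed molecules of the two sides; lower means more negative or less positive, and a lower member is named only where the two differ by more than 1.0 kcal/mol; what is compared throughout is the reaction energy at B3LYP-D3(BJ)/def2-SVP in the gas phase; the conditions behind a free energy are an ideal gas at 1 atm for each molecule, and 298.15 K; two product molecules have more free motion than the one reactant had, and only the free energy counts that gain of entropy.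

In electronic energy the reaction energy of the 4-cyanophenyl member is -29.7 kcal/mol and that of the isopropyl member -27.9 kcal/mol, so that the 4-cyanophenyl member lies 1.8 kcal/mol lower.

In free energy, -44.6 kcal/mol is computed as the reaction energy of the 4-cyanophenyl member, -42.1 kcal/mol as that of the isopropyl member; the difference comes to 2.5 kcal/mol, and the lower value belongs to the 4-cyanophenyl member.

The difference, the isopropyl member's reaction energy less the 4-cyanophenyl member's, is what a formal exchange would cost or give: the isopropyl member's reaction forwards together with the 4-cyanophenyl member's backwards.

As the kind of energy changes, the 4-cyanophenyl member's reaction energy shifts by -14.9 kcal/mol, the isopropyl member's by -14.2 kcal/mol; the difference was +1.8 kcal/mol and becomes +2.5 kcal/mol: a change of 0.7 kcal/mol.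

From 253 reactions of this class 315 pairs were formed and counted: by size, reaction energies shift by 14.8 kcal/mol in the median and differences change by 0.4 kcal/mol; eight in ten differences change by no more than 0.8 kcal/mol; for the 240 pairs that can be ranked in electronic energy, the ranking in free energy is the same in 216, reversed in none and too close to call in 24; that count includes this pair.

On a further pair from this class, no correction is applied: the difference in electronic energy is taken over in free energy, and eight times out of ten that misses by 0.8 kcal/mol or less; the ranking is kept in 216 of 240 ranked pairs; for a single reaction energy the median shift is 14.8 kcal/mol, two times the difference's 0.4 kcal/mol or more; the accuracy of the harmonic treatment is not what these counts test.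

Held against that rule, this pair's difference changes by 0.7 kcal/mol, within the rule's 0.8 kcal/mol; the ranking is the same both times: the 4-cyanophenyl member lies lower in electronic energy and in free energy.

How often such an estimate holds was counted on some computed cases of the class; for further cases it may hold less often.

B3LYP-D3(BJ)/def2-SVP puts the electronic reaction energies too high: on the same geometries ωB97M-V/def2-TZVP gives -36.3 kcal/mol for the 4-cyanophenyl member and -34.4 kcal/mol for the isopropyl member.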